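Groups at the reacting atoms, read straight off the drawing `Clc1cccc([S@@:8]([CH2:7][CH:2]=[CH2:3])=[O:4])c1>>Clc1cccc([S:8][O:4][CH2:3][CH:2]=[CH2:7])c1`: S8 carries the doubly bound O4, the methylene carbon C7 and an aryl ring, a meta-chlorophenyl group. C7 carries two hydrogens and is joined to C2. C2 carries one hydrogen and is double-bonded to C3, a methylene end with two hydrogens. So the chain C7, C2, C3 is a plain allyl group, with S8 as its one substituent. O4 has S8 as its one neighbour. The chlorine stands on the aryl ring, and none of the reacting atoms carries it. S8 is drawn with a defined configuration in the reactant.

The reactant `[CH2:3]=[CH:2][CH2:7][S@@:8](=[O:4])c1cccc(Cl)c1` is therefore an allyl aryl sulfoxide. The product `[CH2:7]=[CH:2][CH2:3][O:4][S:8]c1cccc(Cl)c1` is a sulfenate ester, with the same aryl group on S8, and S8 bonded to O4, and O4 bonded to the allyl group.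

The step drawn here, read from left to right, is a [2,3]-sigmatropic rearrangement of an allylic sulfoxide or selenoxide (the Mislow-Evans type).

Now the account of the step, atom by atom. Between the two structures, one bond forms and one breaks. C3-O4 is the new bond: the methylene end of the reactant's alkene ends up on oxygen. C7-S8 breaks: the carbon that held the chain on sulfur is set free of it. The allyl group is thus attached through C7 on the left of the arrow and through C3 on the right.

Three further bonds change their order in the same step. C2-C7 rises to a double bond. C3-C2 drops to a single bond. S8-O4 drops to a single bond, and oxygen stays on sulfur throughout. In the product, C7 is the methylene end of the alkene and C3 is the methylene carbon on oxygen: the two ends of the chain have swapped roles. S8 has two neighbours in the product, the aryl ring and O4, and the configuration mark drawn on it in the reactant is gone. The aryl ring and its chlorine are the same on both sides.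

At the saddle point the reacting atoms S8, O4, C3, C2 and C7 form a ring of five atoms.

At B3LYP-D3(BJ)/def2-SVP in the gas phase: electronic energies, counted from the minimum at the reactant end of the path; a bond's progress is the share made of its change in Wiberg bond order between the path's two ends. The step has a barrier of 11.4 kcal/mol and a reaction energy of -9.9 kcal/mol. The saddle point in numbers: C3-O4 2.11 Å (bond order 0.34) and C7-S8 2.49 Å (bond order 0.33). At the saddle point the two forming and breaking bonds have come 46% of their way on the mean; its class, 43 steps computed alike, has a median of 45%, with eight of ten from 39% to 48%: this step lies inside that span. These steps split at their median reaction energy, -10.6 kcal/mol: the more downhill half has its saddle points at a median of 42%, the other half at 47%: in this class the bonds have come less far at the saddle points of the more downhill steps; this step is of the less downhill half. Three classes, computed alike and ordered by their median reaction energies, each with that median and, behind it, the median of how far the bonds have come at its saddle points: 44 steps of the kind a ring closure of an N-acyl nitrile imine to a 1,3,4-oxadiazole: -31.9 kcal/mol, 16%; this step's own class, 43 steps: -10.6 kcal/mol, 45%; 164 steps of the kind a [2+2] cycloreversion of a beta-lactone to a ketene and a carbonyl compound: +25.2 kcal/mol, 62%. Within 6 points of the median of this step's class: there lie eight of ten or more of its steps, and so much a next step of the class has to allow for; less far the more downhill that next step is. Oxidised sulfur needs a larger basis than def2-SVP. With the geometries unchanged, a better level, ωB97M-V/def2-TZVP, gives this step a barrier of 23.6 kcal/mol and a reaction energy of -0.1 kcal/mol. At ωB97M-V/def2-TZVP the median reaction energy for this step's class would be about -2 kcal/mol in place of -10.6 kcal/mol. At ωB97M-V/def2-TZVP the median reaction energy for the ring closure of an N-acyl nitrile imine to a 1,3,4-oxadiazole would be about -41 kcal/mol in place of -31.9 kcal/mol. By experiment, the equilibrium between an allylic sulfoxide and its sulfenate usually lies on the side of the sulfoxide.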